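What could the forecaster see? Only the drawn reaction, `[H]/[N:2]=[C:7](\N)[CH2:3][CH:6](N=C)[CH3:4]>>C=N[CH:6]=[CH2:4].N[C:7]([NH2:2])=[CH2:3]`, the bonds that change, and the conditions of the calculation. It saw no energy, no distance and no bond order. The starting molecule is `[H]/N=C(\N)CC(C)N=C`, and it falls apart into `C=CN=C` and `C=C(N)N`.

What do the structures themselves say? H4 sits on the methyl carbon C4. The H4-C4 bond breaks and the N2-H4 bond forms, so the hydrogen passes from carbon to the imine nitrogen. The C3-C6 bond breaks, and with it the molecule parts into two fragments. C6-C4 rises to a double bond, C7-C3 rises to a double bond, and C7-N2 drops to a single bond. The reacting atoms N2, C7, C3, C6, C4 and H4 close a ring of six atoms.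

How high did the forecaster expect the barrier to be? The forecaster reasoned that the imine nitrogen would be a reasonably basic place for the hydrogen to land. It thought that the new double bond next to the imine group on C6 would make the passage cheaper than in a pure hydrocarbon. The forecaster held that the hydrogen would have to leave an unactivated methyl group, and it judged that gas-phase fragmentations of this kind should be demanding. From these opposing points it guessed its barrier.

What geometry did it expect? The forecaster pictured a cyclic transition state in which the carbon-carbon bond should be considerably stretched. It expected the hydrogen to stand roughly midway between carbon and nitrogen. The forecaster thought that the energy cost of the step would push the transition state toward the products, but it reasoned that the synchronous cyclic character would hold it near the middle.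

Where do the atoms stand at the saddle point? The calculation gives 1.18 Å for N2-H4 and 1.54 Å for H4-C4 and 2.07 Å for C3-C6 at the transition state. For reference, the path starts from an H4-C4 distance of 1.10 Å at the reactant end of the path and a C3-C6 distance of 1.54 Å, and it closes with an N2-H4 distance of 1.01 Å at the product end of the path.

How far have the bonds changed there? For this question, charges are IAO charges and bond orders are Wiberg bond orders in the IAO basis. By the calculation, N2-H4 has made 64% of its change in bond order at the transition state, and H4-C4 has made 67% of its change in bond order. For the carbon-carbon bond, C3-C6 has made 52% of its change in bond order. The calculation also finds that on average the three forming and breaking bonds stand at 61% of their change in bond order, and the path has a single stage.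

What does the passage cost? On the convention: what follows is electronic energy at B3LYP-D3(BJ)/def2-SVP in the gas phase wherever nothing else is named, with each barrier counted from the minimum at the reactant end of the path. The calculation finds that on this one geometry the barrier in electronic energy above the minimum at the reactant end of the path in the gas phase comes to 60.9 kcal/mol at M06-2X/def2-TZVP, 62.7 kcal/mol at ωB97M-V/def2-TZVP and 56.1 kcal/mol at B3LYP-D3(BJ)/def2-SVP. The fragments lie at a reaction energy of 32.5 kcal/mol in electronic energy between the minima at the two ends of the path at B3LYP-D3(BJ)/def2-SVP in the gas phase.

What became of the guesses? On the energy, the blind forecast of 48.0 kcal/mol for the barrier in electronic energy above the minimum at the reactant end of the path at B3LYP-D3(BJ)/def2-SVP in the gas phase came out 8.1 kcal/mol too low. For the hydrogen's new bond, the blind forecast of 1.35 Å for N2-H4 at the transition state came out 0.17 Å too long. For the bond between the fragments, the forecast of 2.15 Å for C3-C6 came out 0.08 Å too long, which counts as a hit. On the look of the saddle point, the blind forecast that the transition state would be central does not hold: this is a late transition state.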